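`C[CH2:7][CH:1](C[C:6](N)=[O:3])[OH:9]`

Six atoms form the ring in which the bonds change at the saddle point: C1, C7, C6, O3, H9 and O9. The reactant `C[CH2:7][CH:1](C[C:6](N)=[O:3])[OH:9]` carries a hydroxyl group, O9 with H9, on C1, and C1 also holds the methylene carbon C7 of an ethyl group. One further methylene group away lies the amide carbon C6, doubly bonded to O3. In the product `C[CH2:7][C:6](N)(C[CH:1]=[O:9])[OH:3]` the ethyl group stands on C6 and the hydrogen on O3. Four bonds are made or lost on the way. C1-C7 breaks and C7-C6 forms, which moves the ethyl group from the alcohol carbon to the amide carbon. O9-H9 breaks and O3-H9 forms, which hands the hydrogen from one oxygen to the other. Along with this, C1-O9 rises to a double bond, leaving an aldehyde at C1, and C6-O3 drops to a single bond, leaving C6 with an amino group, a hydroxyl group and two carbon neighbours.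

The saddle point and the minima on both sides of it were optimised at B3LYP-D3(BJ)/def2-SVP in the gas phase; every other level enters as a single point on those geometries. How high is the barrier of this step, and how far does the number differ when the level is changed? For the energies, barriers are counted from the minimum at the reactant end of the path; unless something else is named they are given in electronic energy, in the gas phase, at B3LYP-D3(BJ)/def2-SVP.

The shifts come before the barriers themselves. With the dispersion term left out, going from B3LYP-D3(BJ)/def2-SVP to B3LYP/def2-SVP//B3LYP-D3(BJ)/def2-SVP, in electronic energy in the gas phase, raises the barrier, counted from the minimum at the reactant end of the path, by 1.9 kcal/mol. For the third level, going from B3LYP-D3(BJ)/def2-SVP to M06-2X/def2-TZVP//B3LYP-D3(BJ)/def2-SVP, in electronic energy in the gas phase, raises the barrier, counted from the minimum at the reactant end of the path, by 5.7 kcal/mol.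

As for the barriers in the same order of levels, on the geometries optimised at B3LYP-D3(BJ)/def2-SVP, the saddle point's and those of the minima on both sides, the barrier in electronic energy above the minimum at the reactant end of the path in the gas phase comes to 73.7 kcal/mol at B3LYP-D3(BJ)/def2-SVP, 75.6 kcal/mol at B3LYP/def2-SVP and 79.4 kcal/mol at M06-2X/def2-TZVP.

What does the step cost between its two minima? At the geometry's own level the calculation finds a 23.7 kcal/mol reaction energy in electronic energy between the minima at the two ends of the path at B3LYP-D3(BJ)/def2-SVP in the gas phase. The single points with the dispersion term left out yield a 24.3 kcal/mol reaction energy in electronic energy between the minima at the two ends of the path at B3LYP/def2-SVP//B3LYP-D3(BJ)/def2-SVP in the gas phase. The third level comes to a 21.9 kcal/mol reaction energy in electronic energy between the minima at the two ends of the path at M06-2X/def2-TZVP//B3LYP-D3(BJ)/def2-SVP in the gas phase.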